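`CCC/[C:6](C)=[S+:9]/[O-:5].FC[C:7]#[CH:2]`

The bonds to be made join C6 and O5 of the sulfine `CCC/[C:6](C)=[S+:9]/[O-:5]` to the two alkyne carbons of `FC[C:7]#[CH:2]`, C2 and C7. Nothing is drawn as breaking outright. C6-S9 drops to a single bond. The triple bond between C2 and C7 ends up double in the drawn product. The ring that closes holds five atoms: C6, S9, O5 and both alkyne carbons, with S9 standing between C6 and O5.

The two ends of the alkyne differ. C2 carries a hydrogen, and C7 carries the fluoromethyl group. Either end can take C6, and the other end then takes O5. Two products can be drawn from the same pair of molecules.

In one pairing, C6-C2 and O5-C7 form, and C7 with its group ends up on oxygen, giving `CCC[C@:6]1(C)[CH:2]=[C:7](CF)[O:5][S:9]1`. The substituted carbon at oxygen path: this sulfine has two forms, and this step starts from the one with the larger group on carbon across from the oxygen; its barrier and reaction energy count from that form alone. In the other pairing, C6-C7 and O5-C2 form, and C7 ends up on the sulfine carbon, giving `CCC[C@@]1(C)SOC=C1CF`. The substituted carbon at carbon path: this sulfine has two forms, and this step starts from the one with the larger group on carbon across from the oxygen; its barrier and reaction energy count from that form alone.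

Which pairing has the lower barrier? That question stays open until both saddle points have been looked at. By bond order is meant the Wiberg bond order in the IAO basis, at B3LYP-D3(BJ)/def2-SVP. How far have the two new bonds of each ring come at the transition state, and have they come equally far?

Take the pairing that joins C7 to oxygen. C6 meets C2, the carbon with the hydrogen, and O5 meets C7. The reacting atoms make up a ring of five, and the optimised structure has 2.14 Å for C6-C2 and 2.25 Å for O5-C7 at the transition state of the substituted carbon at oxygen path. The two forming bonds have made 30% of their change in bond order on average.

Now the other pairing, where C6 meets C7 and O5 meets the hydrogen-bearing C2. Here too the reacting atoms make up a ring of five, and the optimised structure has 2.35 Å for C6-C7 and 2.03 Å for O5-C2 at the transition state of the substituted carbon at carbon path. The two forming bonds have made 31% of their change in bond order on average.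

How high does each of these two structures stand? What follows is electronic energy at ωB97M-V/def2-TZVP on geometries from B3LYP-D3(BJ)/def2-SVP in the gas phase, with each barrier counted from the separated molecules, wherever nothing else is named. From the substituted carbon at carbon path to the substituted carbon at oxygen path the barrier in electronic energy above the separated molecules at ωB97M-V/def2-TZVP//B3LYP-D3(BJ)/def2-SVP in the gas phase goes down by 3.0 kcal/mol, from 24.1 kcal/mol to 21.1 kcal/mol. The substituted carbon at oxygen path is favoured over the substituted carbon at carbon path, of the paths computed.

What sets the two transition states apart? Start with the progress of the forming bonds: the mean share of their change in bond order that the two forming bonds have made at the transition state of the substituted carbon at carbon path, 31%, and that at the transition state of the substituted carbon at oxygen path, 30%, are about the same. Next comes the evenness of the two new bonds in each ring: the synchronicity at the transition state of the substituted carbon at carbon path, 0.95, is larger than that at the transition state of the substituted carbon at oxygen path, 0.77. At the transition state of the substituted carbon at carbon path, O5-C2 and C6-C7 are about equally far along. As for the position of the saddle points along the way from the molecules to the ring, the transition state is early in both paths.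

Does the choice of pairing show in the two products? The reaction energy in electronic energy between the separate, relaxed molecules of the two sides at ωB97M-V/def2-TZVP//B3LYP-D3(BJ)/def2-SVP in the gas phase on the substituted carbon at carbon path, -51.0 kcal/mol, and that on the substituted carbon at oxygen path, -50.7 kcal/mol, are about the same.

One further reading of the two barriers remains: the barrier in electronic energy above the separated molecules at B3LYP-D3(BJ)/def2-SVP in the gas phase on the substituted carbon at carbon path, 14.4 kcal/mol, is higher than that on the substituted carbon at oxygen path, 11.4 kcal/mol.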